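In `C/[C:3](C[NH:7][C:9]#N)=[CH:4]\O>>C[C@:3]1([C@@H:4](O)[C:9]#N)C[NH:7]1`, which bonds have to be made and broken, and how much should I allow on the barrier of a next step like it?

C4-C9 and N7-C3 have to be made, and N7-C9 has to be broken. A carbon-carbon bond forms, a carbon-nitrogen bond forms, a carbon-nitrogen bond breaks and a carbon-carbon double bond becomes a single bond: this pattern the step shares with the other members of its class, steps that start from one molecule, all from two public data sets, all recomputed alike. The sorting looks at the changing bonds and at which of them share an atom, at nothing beyond in the molecule; the members hold up to 10 non-hydrogen atoms.

Let us go through the step slowly. The reactant is an enol. On one end of its C3-C4 double bond, C4 carries a hydroxyl group and one hydrogen; on the other end, C3 carries a methyl group and a methylene group. That methylene group leads to N7, which bears one hydrogen and the cyano group, with C9 as the cyano carbon. In the step, C9 parts from N7 and attaches to C4, the carbon with the hydroxyl group, while N7 attaches to C3, the carbon with the methyl group. C3-C4 drops to a single bond. At the saddle point the reacting atoms C3, C4, C9 and N7 form a ring of four atoms.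

The product has a new ring of three atoms, made of N7, C3 and the methylene carbon. C3 now bears the methyl group and C4, and C4 bears the hydroxyl group, one hydrogen and the cyano group.

The geometries come from B3LYP-D3(BJ)/def2-SVP; the barriers, electronic energies in the gas phase, count from the minimum at the reactant end of the path. At M06-2X/def2-TZVP this step's barrier is 73.0 kcal/mol, at ωB97M-V/def2-TZVP 70.8 kcal/mol: a move by -2.2 kcal/mol. Of its class 182 steps are computed alike: for them that move has a median of -1.1 kcal/mol, and eight of ten lie between -2.2 kcal/mol and -0.2 kcal/mol: this step lies at the lower edge of that span. A next step of this class computed alike: its barrier at M06-2X/def2-TZVP plus the class's median, give or take 1.1 kcal/mol, is what to expect at ωB97M-V/def2-TZVP: it held in eight of ten or more of these steps. If nothing is added, this step's barrier at M06-2X/def2-TZVP is 2.2 kcal/mol off the one at ωB97M-V/def2-TZVP; adding the median gives 71.9 kcal/mol and leaves 1.1 kcal/mol: within the allowance. This step is itself among the 182 steps counted.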